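Start with what sits on and next to the atoms that react, and look at the step as drawn: `Clc1ccccc1-c1cccc[n:3]1.[CH2:4]1[O:7][O:8]1>>Clc1ccccc1-c1cccc[n+:3]1[O-:7].[CH2:4]=[O:8]`. The step drawn here, read from left to right, is an oxidation of a pyridine at nitrogen to its N-oxide by a dioxirane.

What do you see at the nitrogen, N3? It belongs to a six-membered pyridine ring, it carries no substituent of its own, and it has two ring carbons as neighbours. One of those neighbours bears a hydrogen. The other bears a second six-membered ring, a benzene ring joined through a carbon-carbon bond, and that ring has a chlorine on the carbon right beside the junction. The group next to N3 is therefore an ortho-chlorophenyl group.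

Now the partner: what is it? A three-membered ring of one carbon and two oxygens. Its carbon, C4, is a methylene carbon with two hydrogens, bonded to both O7 and O8, and those two oxygens are bonded to each other.

Which bonds change? The new bond is N3-O7. O7 has two ring bonds as drawn, and both are lost: O7-O8 breaks and O7-C4 breaks. O8-C4 rises to a double bond. And what does each reacting atom bear in the products? N3 now bears O7 and a formal positive charge, O7 carries a formal negative charge, and C4 and O8 make up formaldehyde.

Both barriers are electronic energies in the gas phase, counted from the separated molecules, on geometries from B3LYP-D3(BJ)/def2-SVP. This step's barrier reads 8.4 kcal/mol at B3LYP-D3(BJ)/def2-SVP and 19.0 kcal/mol at ωB97M-V/def2-TZVP, a move by +10.6 kcal/mol. The moves of 33 steps computed alike in its class have the median +11.1 kcal/mol; eight of ten are found in the span from +10.6 kcal/mol to +11.9 kcal/mol: this step lies at the lower edge of that span. For a next step computed alike expect the barrier at ωB97M-V/def2-TZVP within 0.8 kcal/mol of its barrier at B3LYP-D3(BJ)/def2-SVP plus the class's median: of the steps counted, eight of ten or more bear that out. With nothing added this step's barriers at B3LYP-D3(BJ)/def2-SVP and at ωB97M-V/def2-TZVP lie 10.6 kcal/mol apart; the median puts the sum at 19.5 kcal/mol, a distance of 0.5 kcal/mol: within the allowance. This step belongs to the 33 steps counted.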